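Note to self, groups around the reacting atoms first, straight from the drawing: `C[N+:7](C)(C)[N-:5][C:3](=[O:6])[c:8]1cccc([N+](=O)[O-])c1>>C[N:7](C)C.O=[N+]([O-])c1ccc[c:8]([N:5]=[C:3]=[O:6])c1`. As drawn, from left to right, this step is a Curtius-type rearrangement of an N-acyl aminimide, the carbon group passing from the acyl carbon to nitrogen as the tertiary amine leaves. In the reactant, N7 carries three methyl groups and a formal plus charge, and its fourth bond goes to N5. N5 carries a formal minus charge and has two neighbours, N7 and the acyl carbon C3. C3 has a double bond to O6 and a single bond to C8. C8 is a carbon of a six-membered benzene ring. The ring has one other substituent, a nitro group, meta to C8, with one ring carbon between the two substituted positions. Now the bonds, keeping the labels straight. N5-N7 breaks. C8-C3 breaks. C8-N5 forms, and C3-N5 rises to a double bond. One product is trimethylamine, `C[N:7](C)C`, with N7 neutral and bound to its three methyl groups alone. The other is the aryl isocyanate `[O:6]=[C:3]=[N:5][c:8]1cccc([N+](=O)[O-])c1`. New in it are the bond from ring carbon C8 to N5 and the double bond between N5 and C3. N5 now bears no formal charge and has C8 and C3 as its neighbours, while C3 bears two double bonds, one to N5 and one to O6. Both barriers start from the reactant at its lowest located minimum; B3LYP-D3(BJ)/def2-SVP, gas phase, is the level of geometries, harmonic frequencies and energies alike; in this class one molecule passes through the saddle point. The energy that vibrations keep at absolute zero, the zero-point energy, differs between starting point and saddle point: that difference is added to the electronic barrier. The correction of -4.1 kcal/mol carries this step's electronic barrier, 38.0 kcal/mol, to the barrier with zero-point energy, 33.9 kcal/mol. 33 steps of the class are counted: their median correction is -4.0 kcal/mol, and four of five run from -4.2 kcal/mol to -3.9 kcal/mol; this step's correction lies inside that range. An estimate for a further step of the class: its electronic barrier with 4.0 kcal/mol taken off, give or take 0.2 kcal/mol; at least four counted steps in five bear that out. What the median correction gives here, 34.0 kcal/mol, misses the computed 33.9 kcal/mol by 0.1 kcal/mol: inside the margin.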